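`c1cc(NC(=O)[CH2:5][N:6]2[CH2:1][CH2:3][CH2:8][C@H:7]([CH2:4]2)/[CH:2]=C\c2ccccc2)ccc1`

This molecule carries a piperidine ring and a pair of phenyl rings, and no two of them share an atom. One phenyl ring hangs from C7 of the piperidine through the alkene that begins at C2, and the other sits on the amide nitrogen of the arm that leaves N6 through C5.

`c1cc(NC(=O)[CH2:5][N:6]2[CH2:1][CH2:3][CH2:8][C@H:7]([CH2:4]2)/[CH:2]=C\c2ccccc2)ccc1`

The atoms that move are the ring itself, N6-C1-C3-C8-C7-C4 and back to N6, while the arms ride along. The step is a piperidine ring passing out of its chair. C2 on C7 is axial and C5 on N6 is equatorial in the starting chair. The path starts from this chair, which need not be the lower one. Both energies and geometries were taken from OrbMol v2, a neural network potential. The two minima are a chair and a twist-boat. The step stops short of the inverted chair, which was left out.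

The forecaster reasoned that the ring atoms had to pass through a half-chair-like, strongly eclipsed region before reaching the flexible twist-boat, and took a plain all-carbon ring as the yardstick for both energies. It judged that the nitrogen trimmed both values, having one fewer set of substituents to eclipse and easing the torsional strain around C1 and C4. It also noted that the starting chair was not the best chair, as the axial alkenyl group at C7 met the axial hydrogen at C3, though the slim alkene carbon C2 kept that contact mild. Its other partner across the ring was only the lone pair on N6, and leaving the chair was thought to relieve the contact and trim the barrier and the end energy a little. The arm on N6 was expected to stay pseudo-equatorial, with its amide hydrogen keeping a weak contact with the nitrogen lone pair that the twist-boat hardly disturbed. The anilide and styryl groups seemed too remote to matter much, and the alkene geometry likewise. The forecaster therefore committed to a barrier a little under that of the parent ring and a twist-boat somewhat above the start.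

The potential mimics ωB97M-V with def2-TZVPD. Its figures for this path follow. Barriers count from the first minimum, as gas-phase electronic energy. The path crosses a saddle point 10.8 kcal/mol above the start. The path started from one starting conformer. For the barrier the forecast came to 9.3 kcal/mol, 1.5 kcal/mol too low. The second minimum sits 4.9 kcal/mol above the first. The guess of 4.5 kcal/mol for end minus start lay 0.4 kcal/mol too low. From the twist-boat the path has a barrier of 5.9 kcal/mol for the way back. At the top of the barrier the ring's puckering amplitude comes to 0.59 Å; it is 0.58 Å in the chair and 0.79 Å in the twist-boat. At the top of the barrier the sum of the three bond angles at N6 comes to 330°; it is about 335° in the chair and about 335° in the twist-boat.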